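Which bonds have to be made and broken in the step `[CH:6]#[N+:8][S-:1].C[C:5](C)=[CH:9]C1CCC1>>C[C:5]1(C)[S:1][N:8]=[CH:6][C@@H:9]1C1CCC1`, and where does that step stand in its class?

The step drawn here, read from left to right, is a 1,3-dipolar cycloaddition of a nitrile sulfide to an alkene.

C6-C9 and S1-C5 are the two bonds to be made. C6 belongs to the nitrile sulfide, a chain of three heavy atoms in which C6 carries one hydrogen and is triply bonded to N8. N8, with a formal positive charge, is singly bonded to S1, which has a formal negative charge. The alkene supplies C9 and C5, joined by a double bond. C5 bears two methyl groups, and C9 bears one hydrogen and a cyclobutane ring. On the product side, the new bonds tie the two ends of the chain, C6 and S1, to the alkene carbons C9 and C5 respectively. No bond breaks outright: C9-C5 drops to a single bond, and C6-N8 drops to a double bond. The formal charges on N8 and S1 are gone from the drawing. The product is one neutral molecule holding a five-membered ring of three carbons, one nitrogen and one sulfur. C9 is drawn there with a defined configuration.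

Reaction energies are differences between the separate, relaxed molecules of the two sides; only the level of the energy changes: the geometries are those of B3LYP-D3(BJ)/def2-SVP; electronic energies in the gas phase are used throughout. This step's reaction energy reads -35.0 kcal/mol at B3LYP/def2-SVP and -45.3 kcal/mol at B3LYP-D3(BJ)/def2-SVP; that is a shift of -10.3 kcal/mol. In this class, with 792 steps counted, shifts run from -11.9 kcal/mol to -8.1 kcal/mol in eight cases of ten, with a median of -10.1 kcal/mol; this step is among those counted and lies inside that span. With a further step of this class in hand, the reaction energy at B3LYP-D3(BJ)/def2-SVP is estimated as the one at B3LYP/def2-SVP less 10.1 kcal/mol, usually to within 2.0 kcal/mol, that span's farthest reach from its median; the margin is on the shift between the two levels alone, not on how accurate either level is. Worked on this step, -35.0 kcal/mol less 10.1 kcal/mol makes -45.1 kcal/mol, against -45.3 kcal/mol at B3LYP-D3(BJ)/def2-SVP, 0.2 kcal/mol away, inside the margin.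

How often such an estimate holds was counted on some computed cases of the class; for further cases it may hold less often.

On the same geometries the more reliable ωB97M-V/def2-TZVP gives this step a reaction energy of -52.8 kcal/mol.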